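How high is the barrier in this step? Begin at the drawing: `[Pd+:4]<-1([CH2:2][CH2:1]c2c(c(c(s2)N)C(c2cc(Cl)ccc2)=O)CC(C)(C)C)<-[P:6](CCC[P:5]1(c1ccccc1)c1ccccc1)(c1ccccc1)c1ccccc1>>[PdH+:4]<-1<-2(<-[CH:1](c3c(c(C(c4cccc(c4)Cl)=O)c(s3)N)CC(C)(C)C)=[CH2:2]2)<-[P:6](c2ccccc2)(c2ccccc2)CCC[P:5]1(c1ccccc1)c1ccccc1`. What happens here is the loss of a beta hydrogen from a cationic palladium alkyl to the metal. The ligands on Pd4 at the start include bis(diphenylphosphino)propane, its propane chain closing a ring through P5 and P6. OrbMol v2 (a neural network potential) provided both geometries and energies. Pd4 holds C2, and C1 beyond it carries a thiophene ring bearing amino, neopentyl and chlorobenzoyl groups. At the start H1 and C1 are held by Pd4 in an agostic contact that is not drawn. As drawn, Pd4-H1 forms, and C1-H1 breaks; C1 joins Pd4 as part of the bound alkene. The complex is a cation with one charge, treated without a counterion. At the start C2 stands across Pd4 from P6, at the end the former H1 from P5; rearranged forms were not examined. This is a single step of the cycle, from a complex treated as formed.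

The forecaster was given a note on the starting form, the drawing and the kind of step, and no number. It reasoned that the start already lay far along the path, with C1-H1 stretched and weakened by its contact with the electron-poor cationic Pd4, leaving mostly a small rotation of the carbon pair and a shift of H1 onto the metal. No ligand had to leave, since the agostic site became the hydride site, and the chelating diphosphine could flex, so it looked for a small barrier. It weighed a cost, the hydride competing with the phosphine opposite it, against a gain, the electron-rich aminothienyl ring on C1 conjugating with the new double bond and making the alkene a better donor to the cationic metal. It set the ketone aside as a minor drain of density, and it judged that the neopentyl group beside C1 would keep C1 from coming in tight, push the end form up a bit and favour an unsymmetrical hold. Overall it looked for a step nearly thermoneutral and slightly uphill, with a saddle late in geometry, the metal-hydrogen bond nearly formed and C1-H1 already well stretched.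

Now the calculation. OrbMol v2 was fitted to ωB97M-V/def2-TZVPD, and a small network trained at this level on like steps corrected its electronic energies. Zero-point energy is missing from the electronic energies, while a hydrogen moves in this step. Gas-phase electronic energy is meant, counted from the starting form, where nothing else is named. The answer to the question is a barrier that comes to 1.6 kcal/mol in electronic energy. The path was followed from one starting conformer. The forecast of 4.5 kcal/mol for the barrier in electronic energy turned out 2.9 kcal/mol too high. Thermal terms stem from the uncorrected potential. With those terms this step has a free energy barrier of 1.1 kcal/mol at 298 K and one atmosphere (Grimme's treatment of low modes). The step ends 4.1 kcal/mol below its start in electronic energy, and in free energy at 298 K, end minus start is -4.5 kcal/mol. For the end minus the start in electronic energy the guess was 1.5 kcal/mol, 5.6 kcal/mol too high. One barrier of the step, forward or back, lies near the method's error.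

Then the geometry. Pd4-C1 passes from 2.31 Å at the outset to 2.29 Å at the top, and Pd4-C2 runs from 2.04 Å at the outset to 2.14 Å at the top and to 2.32 Å at the finish. C2-C1 stands at 1.42 Å at the top, against 1.49 Å at the outset and 1.37 Å at the finish. Pd4-P6 moves from 2.35 Å at the outset to 2.30 Å at the top and to 2.24 Å at the finish, and Pd4-P5 reads 2.32 Å at the top, against 2.26 Å at the outset and 2.36 Å at the finish. At the outset C1-H1 is 1.22 Å, at the top 1.67 Å; on C1-H1 at the transition state the forecaster named 1.50 Å, which is 0.17 Å too short. At the top Pd4-H1 is 1.60 Å, at the finish 1.57 Å; the forecast of 1.62 Å for Pd4-H1 at the saddle lay 0.02 Å too long.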